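A: Begin with the groups at the moving bond. Take `C1(OC)=C(N)C([c:9]2[c:7](-[c:6]3[c:2](ccc[cH:5]3)[NH2:3])[n:8]ccc2C1=O)=[O:4]`, molecule A, where a pyridine ring fused to a quinone ring carries an aniline ring through C7-C6. A methoxy group and an amino group sit on the quinone ring, away from the moving bond. Next to the axis of molecule A, C9 belongs to a fused ring, N8 is bare, C2 bears an amino group and C5 bears a hydrogen.

B: Next comes `c1(Cl)c[cH:17][c:11]([c:18]([C:15](F)(F)F)c1)-[c:12]1[n:10]ccc2[c:14]1[n:13]c(n2[C@@H](C1CC1)CC)CC`, molecule B, an imidazole ring fused to a pyridine ring, with a chlorinated benzene ring on C12. An ethyl group sits on the imidazole carbon between the ring nitrogens, and the other substituted nitrogen holds a carbon bearing an ethyl group and a cyclopropyl group. Of the four atoms beside the axis of molecule B, N10 is bare, C14 belongs to a fused ring, C17 bears a hydrogen and C18 bears a trifluoromethyl group.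

A: The last is `[OH:26][c:23]1[c:19](-[n:22]2[c:25]3c(n[c:20]2[NH2:24])cccc3)[cH:27]cc2c1cccc2`, molecule C, a naphthol joined to a benzimidazole through the ring nitrogen N22. Around N22-C19 of molecule C, C20 bears an amino group, C25 belongs to a fused ring, C23 bears a hydroxy group and C27 bears a hydrogen.

B: In each the step is the passage of two linked aromatic rings through a common plane.

A: Each moving bond has a fused ring beside it. Both geometries and energies were produced by a neural network potential, OrbMol v2.

B: Follow the paths, then, beginning with the quinone compound. Going through the plane brings C9 of molecule A past C5 and N8 past C2. The twist about C7-C6 of molecule A moves from about 50° through 18° at the transition state to about 50°. A turn about C2-N3 of molecule A comes with the motion. Where C9 of molecule A passes C5, the nearest approach is O4···H5 at 1.95 Å.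

A: Now the chlorinated compound. At the saddle point C14 of molecule B faces C17 and N10 faces C18. The twist about C12-C11 of molecule B reads 0° at the saddle, against about 50° at the start and about 50° at the end. The group joined through C18-C15 of molecule B turns as well. At the transition state, where C14 of molecule B meets C17, N13···H17 is down to 2.07 Å.

B: And the naphthol. Going through the plane brings C20 of molecule C past C27 and C25 past C23. The angle between the two ring planes of molecule C moves from about 75° through 12° in the transition structure to about 75°. The group joined through C23-O26 of molecule C turns as well. At the saddle point, where C20 of molecule C meets C27, H24···H27 is down to 2.06 Å. H26 is the hydrogen on O26. H26···N22 of molecule C goes from 2.3 Å at the start to 2.8 Å in the transition state and to 3.7 Å at the end.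

A: How do the barriers rank?

B: Gas-phase electronic energy is meant, measured from the starting minimum. The calculation shows a barrier of 11.3 kcal/mol for molecule A. One starting conformer of each molecule was followed.

A: The other two profiles give a climb of 4.6 kcal/mol to the saddle point for molecule B and a 24.4 kcal/mol barrier for molecule C. Now the end points. The end of molecule A lies at 0.4 kcal/mol against the start, which counts as level. The end minus the start of molecule B comes to 0.0 kcal/mol, and the two count as level. The second minimum of molecule C sits 4.5 kcal/mol above the first.

B: That leaves the ranking itself. From the lowest barrier to the highest the order is molecule B, molecule A, molecule C.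

A: All three have distinct skeletons, with distinct substituents further out on the rings. These are different molecules, so a gap in barrier need not come from the axis alone.

B: Now the pedigree of the energies. The potential imitates ωB97M-V with def2-TZVPD.

A: Last, the search. Each molecule has one computed saddle point here, and more may exist.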